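`FC(F)(F)[C:5]([CH:8]=[CH2:4])=[CH2:9].O=C[C:7](Br)=[CH2:2]`

Six atoms form the ring in which the bonds change at the saddle point: C4, C8, C5 and C9 of the diene `C=CC(=C)C(F)(F)F`, and C7 and C2 of its partner `C=C(Br)C=O`. With labels the whole step is `FC(F)(F)[C:5]([CH:8]=[CH2:4])=[CH2:9].O=C[C:7](Br)=[CH2:2]>>O=C[C@:7]1(Br)[CH2:4][CH:8]=[C:5](C(F)(F)F)[CH2:9][CH2:2]1`. What can be read off the drawing alone? C4-C7 forms and C9-C2 forms, and these two new bonds close the carbocycle of the product `O=C[C@:7]1(Br)[CH2:4][CH:8]=[C:5](C(F)(F)F)[CH2:9][CH2:2]1`. C8-C5 rises to a double bond. C4-C8 drops to a single bond, C5-C9 drops to a single bond, and C7-C2 drops to a single bond. C5 bears the trifluoromethyl group; C7 bears the bromine and the aldehyde group. The diene is s-cis at the saddle point, and the approach is endo.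

All of that is bookkeeping of bonds. How high is the barrier, and counted from where? A convention has to be fixed ahead of any energy: barriers are counted from the separated molecules; unless something else is named they are given in electronic energy, in the gas phase, at B3LYP-D3(BJ)/def2-SVP. The saddle point and the minima on both sides were optimised at that level, and every other level named below is a single point on those geometries.

With this settled, the geometry's own level yields a barrier of 6.9 kcal/mol in electronic energy above the separated molecules at B3LYP-D3(BJ)/def2-SVP in the gas phase. A sceptic asks at once what the number owes to the level that produced it. What remains when the dispersion term is left out? The calculation then finds a barrier of 16.7 kcal/mol in electronic energy above the separated molecules at B3LYP/def2-SVP//B3LYP-D3(BJ)/def2-SVP in the gas phase. What does the other basis set give with the dispersion term kept? The answer is a barrier of 6.6 kcal/mol in electronic energy above the separated molecules at B3LYP-D3(BJ)/6-31G(d)//B3LYP-D3(BJ)/def2-SVP in the gas phase. And what of the levels of another name? One of them gives a barrier of 10.8 kcal/mol in electronic energy above the separated molecules at M06-2X/6-31G(d)//B3LYP-D3(BJ)/def2-SVP in the gas phase. The other comes to a barrier of 14.6 kcal/mol in electronic energy above the separated molecules at M06-2X/def2-TZVP//B3LYP-D3(BJ)/def2-SVP in the gas phase.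

The energy of the whole step is a separate question. How does the product stand against the two reactants? At the geometry's own level the computed answer is a reaction energy of -52.1 kcal/mol in electronic energy between the separate, relaxed molecules of the two sides at B3LYP-D3(BJ)/def2-SVP in the gas phase.

Now the shifts, each taken against the geometry's own level and in the same order of levels. As for the dispersion term, at B3LYP-D3(BJ)/def2-SVP, in electronic energy, the D3(BJ) dispersion term lowers the barrier, counted from the separated molecules, by 9.8 kcal/mol. For the change of basis set alone, in electronic energy in the gas phase, the change from B3LYP-D3(BJ)/def2-SVP to B3LYP-D3(BJ)/6-31G(d)//B3LYP-D3(BJ)/def2-SVP moves the barrier, counted from the separated molecules, by 0.3 kcal/mol, which counts as about the same. For the next level, in electronic energy in the gas phase, the change from B3LYP-D3(BJ)/def2-SVP to M06-2X/6-31G(d)//B3LYP-D3(BJ)/def2-SVP raises the barrier, counted from the separated molecules, by 3.9 kcal/mol. For the remaining one, in electronic energy in the gas phase, the change from B3LYP-D3(BJ)/def2-SVP to M06-2X/def2-TZVP//B3LYP-D3(BJ)/def2-SVP raises the barrier, counted from the separated molecules, by 7.7 kcal/mol.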